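`CC[N+:9](=[CH2:3])[C-:1](C#N)[C:2](COC)=[O:8]`

A cyano group on C1, a methoxymethyl group on C2 and an ethyl group on N9 stand at the reacting atoms in `CC[N+:9](=[CH2:3])[C-:1](C#N)[C:2](COC)=[O:8]>>CC[N:9]1[CH2:3][O:8][C:2](COC)=[C:1]1C#N`. The step drawn here, read from left to right, is a ring closure of an acyl azomethine ylide to a 4-oxazoline. The reactant carries a positive formal charge on N9 and a negative formal charge on the directly bonded C1. N9 is doubly bonded to the methylene carbon C3, and C1 is singly bonded to the carbonyl carbon C2, whose oxygen is O8. One bond forms, C3-O8, between the methylene end and the carbonyl oxygen. N9-C3 drops to a single bond, C2-O8 drops to a single bond, and C1-C2 rises to a double bond. The product contains a new five-membered ring made up of N9, C3, O8, C2 and C1, and it carries no formal charges. C3 now links N9 to O8, and C1 and C2 are the two carbons of the ring's double bond. Counted from the reactant at its lowest located minimum: electronic energies, gas phase, geometries from B3LYP-D3(BJ)/def2-SVP throughout. The barrier of this step: 9.4 kcal/mol at B3LYP-D3(BJ)/def2-SVP; 7.8 kcal/mol at ωB97M-V/def2-TZVP; the move, -1.6 kcal/mol. Eight of ten of the 55 steps of its class computed alike show a move between -2.6 kcal/mol and -0.7 kcal/mol, with a median of -2.0 kcal/mol: this step lies inside that span. On a next step computed alike the B3LYP-D3(BJ)/def2-SVP barrier and the class's median together estimate the barrier that ωB97M-V/def2-TZVP would give, allowance 1.3 kcal/mol: eight of ten or more of the steps counted came within the allowance. With nothing added this step's barriers at B3LYP-D3(BJ)/def2-SVP and at ωB97M-V/def2-TZVP lie 1.6 kcal/mol apart; the sum with the median, 7.4 kcal/mol, is 0.4 kcal/mol off, within the allowance. The 55 steps counted do not include this step.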